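In the step `COc1ccc([C:4](CCC(C)C)=[O:5])cc1O[C@@H]1CCOC1.[IrH+:6]<-1<-2<-3<-45(<-[cH]6[cH]4[cH]3[cH]1[cH-]26)<-[NH2:1]CC[N:3]5S(=O)(=O)C>>COc1ccc([C@@H:4](CCC(C)C)[OH:5])cc1O[C@@H]1CCOC1.[Ir+:6]1<-2<-3<-4<-5(<-[cH]6[cH-]5[cH]4[cH]3[cH]26)[N:3](S(=O)(C)=O)CC[NH:1]1`, in the drawing C4-H6 and O5-H1 form, and Ir6-H6 and N1-H1 break. What happens here is a transfer of two hydrogens, one from iridium and one from nitrogen, to a carbonyl group. At the start Ir6 holds cyclopentadienyl and a mesylated ethylenediamine. The metal also carries H6, H1 sits on N1, and a sulfonyl group sits on N3. The ketone bears at C4 a branched alkyl chain and an aryl ring, which carries a methoxy group para to C4 and an oxolanyl ether meta to it. Both energies and geometries rest on OrbMol v2 (a neural network potential). The whole is neutral, as the charges drawn on the metal and on its ring cancel. The two molecules make up one complex at the start and at the end.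

The forecaster was given the drawing, the kind of step, the method and a note on the starting form, but no number. The forecaster reasoned that the electron-rich ring ligand pushed the hydride on iridium, while the metal, cationic in character despite the neutral whole, acidified the proton on N1. It judged that the sulfonyl group on N3 made the metal a somewhat weaker hydride donor, yet left N1 free to become a planar amido donating into the emptied metal orbital, and that this donation paid for the loss of the hydride. The ketone looked like a poor acceptor, with C4 conjugated to an electron-rich aryl ring and that conjugation given up on reduction, and the forecaster took the barrier to be moderate rather than tiny. It reasoned that the hydrogen bond from N1-H1 to O5 in the starting complex had to be partly given up as well, which added to the barrier counted from that minimum. The forecaster pictured a concerted, asynchronous passage, with hydride transfer leading and the proton following. It judged the step mildly uphill, as the gas phase offered no stabilisation and the unsaturated amido sat less comfortably than the hydride, though the alcohol could hydrogen-bond back to N1. At the saddle point it pictured C4-H6 still well stretched and Ir6-H6 only moderately extended.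

OrbMol v2 aims to copy ωB97M-V/def2-TZVPD, and a small network taught at that level on like steps corrected its electronic energies. Zero-point energy is missing from the electronic energies, and a hydrogen moves in this step. The scale is gas-phase electronic energy, from the starting minimum. The profile crosses a saddle point 28.2 kcal/mol above the start. The start is one located arrangement of the partners, in one conformer, which need not be the lowest. The guess for the barrier, 13.0 kcal/mol, turned out 15.2 kcal/mol too low. Counted from the start, the final form is 10.6 kcal/mol higher, and the guess of 5.0 kcal/mol for end minus start ended up 5.6 kcal/mol too low.

In the reactant form Ir6-H6 is 1.58 Å, at the transition state 1.82 Å, and N1-H1 is 1.02 Å in the reactant form and 1.24 Å at the saddle point. At the saddle point C4-H6 is 1.25 Å, in the product form 1.10 Å, and O5-H1 is 0.97 Å in the product form. At the transition state the hydride lies nearer to carbon than to the metal but still bridges both, and the proton is on the move, and the saddle-point length of O5-H1 is left out, as the method fixes it less well. The forecast of 1.55 Å for C4-H6 at the saddle turned out 0.30 Å too long, and the guess of 1.74 Å for Ir6-H6 in the transition structure was 0.08 Å too short. O5-C4 is 1.22 Å in the reactant form, 1.33 Å at the saddle point and 1.42 Å in the product form. Ir6-N1 passes from 2.14 Å through 2.08 Å at the saddle point to 1.92 Å, and Ir6-N3 runs from 2.11 Å through 2.06 Å at the transition state to 2.02 Å. The angle Ir6-H6-C4 measures 156° at the transition state, and at the transition state the angle N1-H1-O5 comes to 167°. The other steps of the cycle were not computed.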